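What did the forecaster have in hand, and what was withheld? It had the two drawn structures, the reactant `[H]/N=[CH:7]\[CH:3](O)[C:1](O)=[O:5]` and the product `[H]/N=[CH:7]\[O:5]/[C:1](O)=[CH:3]/O`, along with the changing bonds and the method. It had no number from the calculation.

What do the drawings alone say? C7, the imine carbon, is attached to C3, which carries a hydroxyl group and is joined to the acid carbon C1. In the product C7 sits on O5, the former carbonyl oxygen. C3-C7 breaks and C7-O5 forms. C3, C1, O5 and C7 are the four reacting atoms, and they close a ring of four atoms at the transition state.

How did the reasoning go from there? The forecaster pictured C7 held weakly by both C3 and O5 at once. It reasoned that a carbon migrating across a three-atom unit could not keep good overlap with both ends, so the barrier should lie above that of ordinary pericyclic steps. The forecaster thought that the two hydroxyl groups and the imine nitrogen would take up some charge and so would reduce the cost somewhat. Both partial bonds were expected to be stretched away from their equilibrium values, and the saddle point was expected to be central.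

The geometry has to be known before anything else. How long are the two bonds at rest? The calculation gives a C3-C7 distance of 1.53 Å at the reactant end of the path and a C7-O5 distance of 1.37 Å at the product end of the path. And at the saddle point? There the calculation gives 1.84 Å for C7-O5 and 2.20 Å for C3-C7 at the transition state. The stationary point carries a single imaginary frequency of 736i cm-1.

Lengths alone do not tell how much bonding remains, and a definition is needed here: the charges are IAO charges and the bond orders are of Wiberg's kind, in the IAO basis, at B3LYP-D3(BJ)/def2-SVP. On that footing the calculation gives a C3-C7 bond order of 0.31 at the transition state and a C7-O5 bond order of 0.42. In terms of progress, C3-C7 has covered 68% of the way to its product bond order, and C7-O5 has covered 42% of the way to its product bond order. Averaged, the two forming and breaking bonds have made 55% of their change in bond order on average. As for the course of the path, along the path the bonds change in one stage.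

Does charge build up on the migrating carbon? The calculation gives 0.04 e on C7 at the reactant end of the path and 0.16 e on C7 at the transition state. For the carbon that is left, it gives 0.02 e on C3 at the reactant end of the path and -0.10 e on C3 at the transition state.

Now the energy, and with it the question of how it is counted: the level is M06-2X/def2-TZVP//B3LYP-D3(BJ)/def2-SVP in the gas phase and the energies are given in electronic energy, unless something else is named; a barrier is counted from the minimum at the reactant end of the path. The calculation gives a 71.7 kcal/mol barrier in electronic energy above the minimum at the reactant end of the path at M06-2X/def2-TZVP//B3LYP-D3(BJ)/def2-SVP in the gas phase. For the two ends of the path it gives a reaction energy of 23.3 kcal/mol in electronic energy between the minima at the two ends of the path at M06-2X/def2-TZVP//B3LYP-D3(BJ)/def2-SVP in the gas phase.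

What became of each guess? On the height: the blind forecast of 60.0 kcal/mol for the barrier in electronic energy above the minimum at the reactant end of the path at M06-2X/def2-TZVP//B3LYP-D3(BJ)/def2-SVP in the gas phase came out 11.7 kcal/mol too low. On the forming bond: the blind forecast of 1.95 Å for C7-O5 at the transition state came out 0.11 Å too long, which counts as a hit. On the breaking bond: the forecast of 2.05 Å for C3-C7 came out 0.15 Å too short, which counts as a hit. On the place of the saddle point: the blind forecast that the transition state would be central holds: the saddle point is central.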